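In `C[C:2]#[N+:4][CH2-:3].C1COC([C:1]#[N:7])O1>>C[C:2]1=[N:4][CH2:3][N:7]=[C:1]1C1OCCO1`, the bonds that have to be made are C2-C1 and C3-N7, and none has to be broken outright: one bond of the C1-N7 triple bond goes, and so does one of the triple bond between C2 and N4. As drawn, from left to right, this step is a 1,3-dipolar cycloaddition of a nitrile ylide to a cyano group. The nitrile ylide `C[C:2]#[N+:4][CH2-:3]` is drawn with the positive formal charge on N4 and the negative one on C3, a methylene end, while C2, at the other end of the triple bond, bears a methyl group. The second reactant, `C1COC([C:1]#[N:7])O1`, has its cyano carbon C1 attached to a dioxolane ring through the ring carbon that stands between the two oxygen atoms, and N7 is the terminal nitrogen of the cyano group. The new bond C2-C1 joins the methyl-bearing carbon to the carbon that carries the dioxolane ring, and the new bond C3-N7 joins the methylene end to the terminal nitrogen. The product `C[C:2]1=[N:4][CH2:3][N:7]=[C:1]1C1OCCO1` is a single molecule built on a five-membered ring of three carbon atoms and two nitrogen atoms, and its drawing carries no formal charge. In that ring, C1-N7 is drawn as a double bond, C2 and N4 are also joined by a double bond, and C3 stands between the two nitrogen atoms. The level is B3LYP-D3(BJ)/def2-SVP in the gas phase, for geometries and harmonic frequencies too; a reaction energy here is the product side's energy less the reactant side's, taken between the separate, relaxed molecules of the two sides; the class is one in which two molecules become one; 298.15 K, every species an ideal gas at 1 atm. This step's reaction energy is -67.9 kcal/mol in electronic energy and -48.5 kcal/mol in free energy: a correction of +19.4 kcal/mol. By itself the entropy term is +15.6 kcal/mol: of two molecules' translation and rotation only one molecule's is left in the product; the rest of the correction, +3.8 kcal/mol, is zero-point energy and thermal enthalpy. Over all 22,021 computed steps in which two molecules become one, whatever their class, none larger than 28 non-hydrogen atoms, around a median of +18.1 kcal/mol, four in five of the corrections lie from +16.1 kcal/mol to +19.7 kcal/mol; so a step of no known class is estimated by its electronic reaction energy plus 18.1 kcal/mol, with 2.0 kcal/mol as the margin. That count is mostly of cycloadditions, though, and a whole class of any kind can lie outside its margin, often at about 15 kcal/mol. Set apart as this class, 39 counted steps show a median correction of +18.8 kcal/mol, with +18.3 kcal/mol to +19.8 kcal/mol for four in five; this step lies inside that range. For a further step of the class: add 18.8 kcal/mol to its electronic reaction energy to obtain the one in free energy; margin 1.0 kcal/mol (how far that range reaches from its median); it is the correction's spread that the margin measures: how accurate the reaction energy is at this level is another matter. The coarser rule, worked on this step, gives -49.8 kcal/mol where the calculation has -48.5 kcal/mol: 1.3 kcal/mol apart, inside the coarser rule's margin of 2.0 kcal/mol. By the class's median, -67.9 kcal/mol plus 18.8 kcal/mol, the estimate for this step is -49.1 kcal/mol: a gap of 0.6 kcal/mol to the computed -48.5 kcal/mol, inside the class's margin of 1.0 kcal/mol; here the class's rule comes nearer.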